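How far along its path does the saddle point of the step `C/[N:9]=[N+:5](\C)[N-:8]c1ccccc1.C[C:4]#[CH:2]>>C[N:9]1[N:5](C)[N:8](c2ccccc2)[C:4](C)=[CH:2]1` lie, and where does that place it among the steps of its class?

Two bonds have to be made, N9-C2 and N8-C4, while N9-N5 drops to a single bond and C2-C4 drops from a triple bond to a double bond. As drawn, from left to right, this step is a 1,3-dipolar cycloaddition of an azimine to an alkyne.

The azimine is an open chain of three nitrogen atoms, N9, N5 and N8, and each of them bears one substituent. N9 carries a methyl group and is joined to N5 by a double bond. The central atom N5 carries the formal positive charge and a further methyl group. N8 carries the formal negative charge and a phenyl group, and N5-N8 is drawn as a single bond. The alkyne is propyne, with its triple bond between C2 and C4. C4 carries a methyl group, and C2 is the terminal carbon, bearing a hydrogen.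

The two new bonds join the ends of the nitrogen chain to the ends of the triple bond. N9, with its methyl group, bonds to C2, the carbon with the hydrogen. N8, with its phenyl group, bonds to C4, the carbon with the methyl group. The drawn product is a ring of five atoms, three nitrogens and two carbons, running N9, N5, N8, C4, C2 and back to N9. The formal charges of the azimine are gone from it, and N5-N8 is again drawn as a single bond. C2-C4 is the one double bond of the ring, so the phenyl group on N8 and the methyl group on C4 stand on neighbouring ring atoms, and the two methyl groups on N9 and N5 do too. Every atom of both reactants stays in the product, and none of the drawn bonds breaks.

At the saddle point N9, N5, N8, C4 and C2 are the reacting atoms, in a ring of five atoms. How far have N9-C2 and N8-C4 come there, and how does this step stand beside the others of its class?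

At B3LYP-D3(BJ)/def2-SVP in the gas phase: electronic energies, counted from the complex of the two partners; a bond's progress is the share made of its change in Wiberg bond order between the path's two ends. The step has a barrier of 21.3 kcal/mol and a reaction energy of -46.4 kcal/mol. The saddle point in numbers: N9-C2 2.01 Å (bond order 0.41) and N8-C4 2.24 Å (bond order 0.30). The 158 steps of its class, computed alike, have a median of 30% for how far the two forming bonds have come at the saddle point, and eight of ten lie between 28% and 32%; here it is 34% on the mean: this step lies over the upper end of that span. Cut in two at their median reaction energy, -51.5 kcal/mol, these steps stand so: the more downhill half has its saddle points at a median of 29%, the other half at 30%: within a point of each other: in this class the two halves do not part; this step is of the less downhill half. Three classes computed alike, in the order of their median reaction energies, each with that median and with the median of how far the bonds have come at its saddle points: this step's own class, 158 steps: -51.5 kcal/mol, 30%; 43 steps of the kind a retro-Diels-Alder loss of an alkene from a bicyclooctadiene to an arene: -10.3 kcal/mol, 50%; 508 steps of the kind a [1,5]-sigmatropic hydrogen shift: -3.4 kcal/mol, 49%. In this step's class the bonds have come within 2 points of the class's median in eight of ten or more of the steps: so much to allow for on a next step of the class.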